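Which bonds have to be made and broken in `COCC1(C)CC[C:2](=[O+:1][O-:7])CC1>>COCC1(C)CC[C:2]2(CC1)[O:1][O:7]2`? I read them off the labels. C2-O7 forms. C2-O1 drops to a single bond. The two oxygens stay joined on both sides, and no bond in the drawing breaks. Those are the atoms I watch.

Now the left side. C2 is a carbon of a six-membered carbon ring. It is double-bonded to O1, which carries the plus charge. O7 sits on O1 and carries the minus charge. Across the ring, one carbon bears a methyl group and a methoxymethyl group. These groups are drawn alike on both sides.

Now the right side. C2, O1 and O7 make a three-membered ring. C2 belongs to both rings, and the formal charges are gone.

The step drawn here, read from left to right, is a closure of a carbonyl oxide to a dioxirane.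

I need the path next. The saddle point and the minima on both sides were optimised at B3LYP-D3(BJ)/def2-SVP. Every other level here is a single point on those geometries. I take M06-2X/def2-TZVP and then ωB97X-D/def2-TZVP, one after the other. What does going to each of them do to the barrier? How high is that barrier at each level? And what is the reaction energy at each?

I fix the convention now: unless the sentence names something else, read every energy as electronic energy at B3LYP-D3(BJ)/def2-SVP in the gas phase and every barrier as measured from the reactant at its lowest located minimum.

I start with the shifts, and with the first of the two single-point levels. In electronic energy in the gas phase, the change from B3LYP-D3(BJ)/def2-SVP to M06-2X/def2-TZVP//B3LYP-D3(BJ)/def2-SVP moves the barrier, counted from the reactant at its lowest located minimum, by 0.2 kcal/mol: the two values count as about the same.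

Now the second of them. In electronic energy in the gas phase, the change from B3LYP-D3(BJ)/def2-SVP to ωB97X-D/def2-TZVP//B3LYP-D3(BJ)/def2-SVP moves the barrier, counted from the reactant at its lowest located minimum, by 0.3 kcal/mol: the two values count as about the same.

With both shifts set down, I turn to the barriers themselves for this ring closure: keeping the structures of the saddle point and of the minima on both sides as B3LYP-D3(BJ)/def2-SVP gave them, the barrier in electronic energy above the reactant at its lowest located minimum in the gas phase is 22.4 kcal/mol at B3LYP-D3(BJ)/def2-SVP, 22.6 kcal/mol at M06-2X/def2-TZVP and 22.1 kcal/mol at ωB97X-D/def2-TZVP.

One question is left, and it concerns the two ends of the step. Where does the closed ring lie against the open reactant? For this pair of minima, the calculation gives a reaction energy of -20.2 kcal/mol at B3LYP-D3(BJ)/def2-SVP in the gas phase, in electronic energy, between the reactant and the product, each at its lowest located minimum. Next comes a reaction energy of -25.7 kcal/mol at M06-2X/def2-TZVP//B3LYP-D3(BJ)/def2-SVP in the gas phase, in electronic energy, between the reactant and the product, each at its lowest located minimum. Then I write down a reaction energy of -22.7 kcal/mol at ωB97X-D/def2-TZVP//B3LYP-D3(BJ)/def2-SVP in the gas phase, in electronic energy, between the reactant and the product, each at its lowest located minimum.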